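`[CH:9]#[N+:4][CH2-:7].COC(=O)[CH:8]=[C:6](C)C>>COC(=O)[C@@H:8]1[CH2:7][N:4]=[CH:9][C:6]1(C)C`

`[CH:9]#[N+:4][CH2-:7].C[C:6](C)=[CH:8]C#N>>C[C:6]1(C)[CH:9]=[N:4][CH2:7][C@@H:8]1C#N`

Taken from left to right as drawn, each of the two reactions is a 1,3-dipolar cycloaddition of a nitrile ylide to an alkene.

What stays the same is easy to spot: the methoxycarbonyl member and the cyano member start from the same ylide, `[CH:9]#[N+:4][CH2-:7]`, with C9 at one end, N4 in the middle and the methylene carbon C7 at the other. Its partner on the left-hand side is an alkene, `COC(=O)[CH:8]=[C:6](C)C` in the methoxycarbonyl member and `C[C:6](C)=[CH:8]C#N` in the cyano member. In each alkene, C6 carries two methyl groups and C8 carries one hydrogen and the group that varies. On the right-hand side of each reaction stands one molecule with a five-membered ring: `COC(=O)[C@@H:8]1[CH2:7][N:4]=[CH:9][C:6]1(C)C` in the methoxycarbonyl member and `C[C:6]1(C)[CH:9]=[N:4][CH2:7][C@@H:8]1C#N` in the cyano member. The ring atoms, in order, are C6, C8, C7, N4 and C9. The right-hand side has two new bonds, C9-C6 and C7-C8. C6-C8 drops to a single bond. The carbon-nitrogen triple bond of the ylide is a carbon-nitrogen double bond in the ring, and the formal charges on N4 and C7 are gone. The one group changed is a methoxycarbonyl group in one member and a cyano group in the other. On both sides of each reaction it sits directly on C8, an atom whose bonds change.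

Lower means further towards the negative; at 1.0 kcal/mol or less apart, two reaction energies are too close to call; a reaction energy is, for both members, the difference between the separate, relaxed molecules of the two sides, left-hand side subtracted from right-hand side; the level B3LYP-D3(BJ)/def2-SVP and the gas phase are common to the four reaction energies; the structures of reactants and products were optimised once, at B3LYP-D3(BJ)/def2-SVP, and their harmonic frequencies come from that level too; in the free energies the temperature is 298.15 K and each molecule is an ideal gas at 1 atm; a product that is one molecule has less free motion than the two reactants had, and only the free energy counts that loss of entropy.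

For the reaction energy in electronic energy the calculation returns -65.8 kcal/mol for the methoxycarbonyl member and -63.4 kcal/mol for the cyano member, so that the methoxycarbonyl member lies 2.4 kcal/mol lower.

In free energy the methoxycarbonyl member shows a reaction energy of -46.1 kcal/mol, the cyano member one of -43.8 kcal/mol; the difference comes to 2.3 kcal/mol, and the lower value belongs to the methoxycarbonyl member.

The difference, the cyano member's reaction energy less the methoxycarbonyl member's, is what a formal exchange would cost or give: the cyano member's reaction forwards together with the methoxycarbonyl member's backwards.

The shifts from electronic energy to free energy are +19.7 kcal/mol (the methoxycarbonyl member) and +19.6 kcal/mol (the cyano member); that takes the difference from +2.4 kcal/mol to +2.3 kcal/mol: a change of 0.1 kcal/mol.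

For 328 counted pairs from 315 reactions of the class, signs aside, the median is 19.5 kcal/mol for a reaction energy's shift and 0.5 kcal/mol for a difference's change, and 0.9 kcal/mol bounds the change in eight pairs out of ten; ranking is possible in electronic energy for 225 pairs: in free energy the ranking comes out the same in 198, opposite in none, too close to call in 27; the pairs counted for the class include this pair.

For one more pair from the class, no correction is applied: the difference in electronic energy is taken over in free energy, and eight times out of ten that misses by 0.9 kcal/mol or less; the ranking is kept in 198 of 225 ranked pairs; for a single reaction energy the median shift is 19.5 kcal/mol: at least twice a difference's 0.5 kcal/mol; the 0.9 kcal/mol reflects how the differences scatter, not how accurate the harmonic treatment is.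

Carried over unchanged, this pair's difference would be off by 0.1 kcal/mol, within the 0.9 kcal/mol allowed; the methoxycarbonyl member stays the lower member, in electronic energy and in free energy.

How often such an estimate holds was counted on some computed cases of the class; for further cases it may hold less often.

With the geometries unchanged, a better level, ωB97M-V/def2-TZVP, gives electronic reaction energies of -73.3 kcal/mol for the methoxycarbonyl member and -71.3 kcal/mol for the cyano member.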